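On seeing the structures, the forecaster thought of a shift of one carbon group along a chain of three atoms. In `C=[N:6]/C(O)=[C:4](/C)[C:9](=C)C` the isopropenyl carbon C9 sits on C4, and C4 is joined through the hydroxyl-bearing carbon to N6. In `C=[N+:6](/C(O)=[C-:4]/C)[C:9](=C)C` the same carbon C9 sits on N6. The drawn product carries a formal positive charge on N6 and a formal negative charge on C4. The bond C4-C9 breaks and the bond C9-N6 forms.

How would the two changes be arranged? The forecaster pictured both taking place in one motion, with C9 bridging the two ends of the chain in a small cyclic arrangement. It reasoned that such an arrangement should be costly to reach. It also reasoned that a carbon group moving this way should be disfavoured by orbital symmetry, so that the barrier should exceed what pericyclic steps usually ask.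

What would the charges of the product add? The forecaster argued that separating charge without any surrounding medium should be expensive, so that the step should run strongly uphill. From this the forecaster inferred that the transition state should look like the product and lie late on the path. It thought that N6 could offer only weak help to the arriving carbon.

Where would that leave the two bonds? The forecaster expected C4-C9 to be clearly stretched yet still present. It expected C9-N6 to be already rather short, though still the looser kind of contact that a bridging atom would make. The barrier was guessed by adding the cost of the small ring, the disfavoured symmetry and the charge separation.

Now to the optimised saddle point, beginning with the bond to nitrogen. The structure has C9-N6 at 1.55 Å at the transition state, and the same bond stands as C9-N6 at 1.46 Å at the product end of the path. The blind forecast of 2.05 Å for C9-N6 at the transition state came out 0.50 Å too long.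

The bond to C4 is the next to be asked about. The calculation starts from C4-C9 at 1.48 Å at the reactant end of the path and arrives at C4-C9 at 1.98 Å at the transition state. On this distance, the forecast of 2.15 Å for C4-C9 came out 0.17 Å too long.

Which motion carries the molecule over the top? The saddle point has a single imaginary frequency of 368i cm-1. Within that mode, C4-C9 makes up 94% of the stretching of the two forming and breaking bonds in the imaginary mode.

How far have the bonds come? A convention is needed here: by bond order is meant the Wiberg bond order in the IAO basis, by charge the IAO charge, at B3LYP-D3(BJ)/def2-SVP. Counted this way, C9-N6 has made 86% of its change in bond order at the transition state, and C4-C9 has made 58% of its change in bond order. The computed structure also shows that the two forming and breaking bonds have made 72% of their change in bond order on average. As to the place of the saddle point on the path, the blind forecast that the transition state would be late holds: this is a late transition state.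

What do the atoms carry on the way? The nitrogen goes from N6 with a charge of -0.26 e at the reactant end of the path to N6 with a charge of 0.02 e at the transition state. The carbon left by the migrating group goes from C4 with a charge of -0.06 e at the reactant end of the path to C4 with a charge of -0.18 e at the transition state.

The energies remain, and they need their convention as well: unless something else is named, an energy here is an electronic energy at M06-2X/def2-TZVP on geometries from B3LYP-D3(BJ)/def2-SVP in the gas phase, and a barrier is counted from the minimum at the reactant end of the path. Between the two ends, the calculation finds a 67.2 kcal/mol reaction energy in electronic energy between the minima at the two ends of the path at M06-2X/def2-TZVP//B3LYP-D3(BJ)/def2-SVP in the gas phase.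

How high is the climb? The saddle point stands for an 82.6 kcal/mol barrier in electronic energy above the minimum at the reactant end of the path at M06-2X/def2-TZVP//B3LYP-D3(BJ)/def2-SVP in the gas phase. The blind forecast of 48.0 kcal/mol for the barrier in electronic energy above the minimum at the reactant end of the path at M06-2X/def2-TZVP//B3LYP-D3(BJ)/def2-SVP in the gas phase came out 34.6 kcal/mol too low.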